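Look at the two molecules as they are drawn, `[H]/[O+]=[C:7](\N)[CH2-:3]` and `C[N-:9][NH+:2]=[CH2:8]`, and ask what sits on the reacting atoms. C7 carries an amino group and a protonated oxygen with a formal positive charge, and its neighbour C3 is a methylene end with a formal negative charge. In the other molecule N9 bears a methyl group and a formal negative charge. Next to it stands N2, positively charged, holding H2 and doubly bonded to the methylene carbon C8.

Now compare with the product, `C[N:9]([CH2:3][CH:7](N)O)[N:2]=[CH2:8]`. What has to happen? C3-N9 forms, which joins the two molecules. C7-H2 forms while N2-H2 breaks, so the hydrogen passes from nitrogen to carbon. The double bond drawn between C7 and the oxygen drops to a single bond. How are the reacting atoms arranged at the saddle point? They form a ring of five atoms: C3, C7, H2, N2 and N9.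

You now have the step, and the questions are open. How high is the barrier? How much does that number move when the same structures are handed to another level? Before any energy you need the convention: the level is B3LYP-D3(BJ)/def2-SVP in the gas phase and the energies are given in electronic energy, unless something else is named; a barrier is counted from the separated molecules.

Take the heights as they come, one level after another: keeping the structures of the saddle point and of the minima on both sides as B3LYP-D3(BJ)/def2-SVP gave them, the barrier in electronic energy above the separated molecules in the gas phase is 28.0 kcal/mol at B3LYP-D3(BJ)/def2-SVP, 35.7 kcal/mol at M06-2X/def2-TZVP and 35.2 kcal/mol at ωB97M-V/def2-TZVP.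

Then set each of the other two levels against the geometry's own. For the one named next, in electronic energy in the gas phase, the change from B3LYP-D3(BJ)/def2-SVP to M06-2X/def2-TZVP//B3LYP-D3(BJ)/def2-SVP raises the barrier, counted from the separated molecules, by 7.7 kcal/mol. For the remaining level, in electronic energy in the gas phase, the change from B3LYP-D3(BJ)/def2-SVP to ωB97M-V/def2-TZVP//B3LYP-D3(BJ)/def2-SVP raises the barrier, counted from the separated molecules, by 7.2 kcal/mol.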